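Start with what the drawings themselves say. In `N[C:1](O)=[CH2:6]` the carbon C1 carries an amino group and a hydroxyl group and is doubly bonded to the methylene carbon C6. In `C=[CH:3][NH2:9]` the carbon C3 carries the hydrogen H3, a terminal methylene group through a double bond, and the nitrogen N9, which in turn holds H9 and one further hydrogen. The products are `N[CH:1](O)[CH3:6]` and `C=[C:3]=[NH:9]`.

Which bonds have to change to get from one side to the other? H3 leaves C3 and ends on C6, so C3-H3 breaks and C6-H3 forms. H9 leaves N9 and ends on C1, so N9-H9 breaks and C1-H9 forms. As drawn, C1-C6 drops to a single bond, and N9-C3 rises to a double bond. Counting round C1, C6, H3, C3, N9 and H9, the reacting atoms form a ring of six atoms at the transition state.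

The drawings leave several things open. How high is the barrier? Where on the path does the transition state lie? Do the two hydrogens arrive on C6 and C1 together or one after the other?

Nothing can be weighed until the conventions are fixed. For the energies, barriers are counted from the complex of the two partners; unless something else is named they are given in electronic energy, in the gas phase, at B3LYP-D3(BJ)/def2-SVP. For the bonds, bond orders are Wiberg bond orders in the IAO basis.

Now walk the path from the reactant end. What has to be known there is how close each hydrogen stands to its new carbon, and what it still holds of its old partner. The calculation finds that at 1% of the stretch of the path in which the bonds change the electronic energy at B3LYP-D3(BJ)/def2-SVP in the gas phase is 39.5 kcal/mol above the complex of the two partners, with C6-H3 at 1.74 Å (bond order 0.08), C1-H9 at 1.87 Å (0.05), C3-H3 at 1.09 Å (0.86), N9-H9 at 1.02 Å (0.87).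

The next thing a sceptic asks is where the top lies. In the computed path, the transition state comes at 41% of the stretch of the path in which the bonds change. As for its character, judged by how far the bond changes have come, the transition state is central.

How high is that top? The path's own level yields a barrier in electronic energy above the complex of the two partners at B3LYP-D3(BJ)/def2-SVP in the gas phase that comes to 68.3 kcal/mol. A second treatment on the same geometry returns a barrier in electronic energy above the complex of the two partners at ωB97M-V/def2-TZVP//B3LYP-D3(BJ)/def2-SVP in the gas phase that comes to 73.1 kcal/mol.

Then the matter of sequence for the two new bonds to carbon. Each has its own marker: C6-H3 reaches half of its change at 40% of the stretch of the path in which the bonds change, and C1-H9 reaches half of its change at 41% of that stretch. On the sequence itself, along the path C6-H3 and C1-H9 change together. The overall course can also be stated: the path runs in one stage.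

What remains is the product end. The things to look at are the same four distances, now with H3 and H9 beside their new carbons, and the energy that goes with them. Near the close of the stretch, at 97% of the stretch of the path in which the bonds change the electronic energy at B3LYP-D3(BJ)/def2-SVP in the gas phase is 37.2 kcal/mol above the complex of the two partners, with C6-H3 at 1.10 Å (bond order 0.94), C1-H9 at 1.08 Å (0.86), C3-H3 at 2.04 Å (0.03), N9-H9 at 1.70 Å (0.08).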